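`[H]/[N:4]=[CH:3]/[CH:5]1C[CH:8]1[CH2:7]C`

I start with the ring of reacting atoms at the saddle point. Six atoms: N4, C3, C5, C8, C7, H7. I walk round it in that order and come back to N4 through the hydrogen.

The reactant is `[H]/[N:4]=[CH:3]/[CH:5]1C[CH:8]1[CH2:7]C`. An imine carbon C3 hangs on C5 of a cyclopropane. The neighbouring ring carbon C8 carries an ethyl group, and C7 is its methylene carbon, holding H7. The product is `C/[CH:7]=[CH:8]\C/[CH:5]=[CH:3]/[NH2:4]`.

Now I commit to the bond changes, one at a time. C7-H7 breaks. N4-H7 forms, and the nitrogen ends as an amino group. C5-C8 breaks, so the three-membered carbocycle opens. C8-C7 rises to a double bond. C3-C5 rises to a double bond. N4-C3 drops to a single bond. That is a hydrogen handed from carbon to nitrogen across an opening cyclopropane, all in the same step.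

The saddle point and the minima on both sides were optimised at B3LYP-D3(BJ)/def2-SVP. Every other level is a single point on those geometries.

What is open? How high is the barrier at the level of the geometries? What does each of the other two levels give for it? What is the reaction energy at each level? By how much does each of the other levels shift the barrier?

I need a convention before any energy: unless something else is named, an energy here is an electronic energy at B3LYP-D3(BJ)/def2-SVP in the gas phase, and a barrier is counted from the minimum at the reactant end of the path.

Barriers come next, level by level. In the calculation, the barrier in electronic energy above the minimum at the reactant end of the path in the gas phase, always with the saddle point and the minima on both sides as optimised at B3LYP-D3(BJ)/def2-SVP, comes to 44.6 kcal/mol at B3LYP-D3(BJ)/def2-SVP, 49.6 kcal/mol at M06-2X/def2-TZVP and 50.2 kcal/mol at ωB97M-V/def2-TZVP.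

Now the reaction energies. At the geometries' own level the step has a -4.8 kcal/mol reaction energy in electronic energy between the minima at the two ends of the path at B3LYP-D3(BJ)/def2-SVP in the gas phase. The next level in line yields a -1.7 kcal/mol reaction energy in electronic energy between the minima at the two ends of the path at M06-2X/def2-TZVP//B3LYP-D3(BJ)/def2-SVP in the gas phase. The third comes out as a -2.7 kcal/mol reaction energy in electronic energy between the minima at the two ends of the path at ωB97M-V/def2-TZVP//B3LYP-D3(BJ)/def2-SVP in the gas phase.

Then the shifts, in the same order of levels. For the barrier, set against B3LYP-D3(BJ)/def2-SVP, M06-2X/def2-TZVP//B3LYP-D3(BJ)/def2-SVP raises the barrier, counted from the minimum at the reactant end of the path, by 5.0 kcal/mol, both in electronic energy in the gas phase. And for the remaining level, set against B3LYP-D3(BJ)/def2-SVP, ωB97M-V/def2-TZVP//B3LYP-D3(BJ)/def2-SVP raises the barrier, counted from the minimum at the reactant end of the path, by 5.7 kcal/mol, both in electronic energy in the gas phase.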